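Start at the reactant end of the path, where no bond has begun to change and the sulfur-containing ring is still whole. The step as drawn: `COC(=O)O[C:8]1=[CH:7][C@@H:5](c2ccccc2)[S:9](=O)(=O)[CH2:4]1>>COC(=O)O[C:8](/[CH:7]=[CH:5]\c1ccccc1)=[CH2:4].O=[S:9]=O`. The step drawn here, read from left to right, is a cheletropic loss of sulfur dioxide from a 3-sulfolene to a diene.

Note to self: walk round the ring of the reactant, `COC(=O)O[C:8]1=[CH:7][C@@H:5](c2ccccc2)[S:9](=O)(=O)[CH2:4]1`, atom by atom. That ring has five members. S9 carries two oxo groups and is bonded to C4 and C5. C4 is a methylene carbon, bonded to S9 and C8. C8 is joined to C7 by the ring's double bond, and C8 also carries the oxygen of a methyl carbonate group. C7 carries one hydrogen and is bonded to C5. C5 carries one hydrogen and a phenyl group, and it is the one stereocentre in the molecule.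

So the two carbons on sulfur differ as drawn: C5 has the phenyl group, C4 has two hydrogens. Neither of them carries the carbonate. That group sits on C8, next to C4 and C7, and its carbonyl carbon and methoxy group lie beyond the oxygen, outside the set of atoms whose bonds change.

Now the other end. Two molecules stand on the product side. One is sulfur dioxide, `O=[S:9]=O`: S9 with its two oxygens and with no bond to carbon. The other is the open-chain diene `[CH2:4]=[C:8](/[CH:7]=[CH:5]\c1ccccc1)OC(=O)OC`, with the four carbons in a row: C4, C8, C7, C5.

Bookkeeping for the step: two bonds break, C5-S9 and C4-S9, and both of them are bonds to S9. The carbon skeleton is neither cut nor joined anywhere. Inside it, C5-C7 rises to a double bond, C8-C4 rises to a double bond, and C7-C8 drops to a single bond.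

What the diene bears, then: C4 is its unsubstituted methylene end, and C5 is the other end, with the phenyl group and one hydrogen. C8 is an inner carbon and keeps the carbonate oxygen; C7 is the other inner carbon and keeps its hydrogen. The C5-C7 double bond is drawn cis, with the phenyl group and C8 on one side.

Counted from the minimum at the reactant end of the path, the energies are electronic, at B3LYP-D3(BJ)/def2-SVP in the gas phase; how far a bond has come is measured by the share made of its change in Wiberg bond order from end to end of the path. The barrier comes to 18.8 kcal/mol, the reaction energy to +1.4 kcal/mol. The saddle point has C5-S9 at 2.53 Å (bond order 0.23) and C4-S9 at 2.20 Å (bond order 0.41). At the saddle point the two breaking bonds have come 58% of their way on the mean; its class, 408 steps computed alike, has a median of 54%, with eight of ten from 50% to 58%: this step lies at the upper edge of that span. Up to a reaction energy of +1.1 kcal/mol, their median, these steps make up the half with the lower reaction energies, with saddle points at a median of 54%; the other half at 55%: in this class the two halves do not part clearly; this step is of the half with the higher reaction energies. Three classes computed alike, in the order of their median reaction energies, each with that median and with the median of how far the bonds have come at its saddle points: 166 steps of the kind a 1,3-dipolar cycloaddition of a nitrile ylide to an alkene: -61.9 kcal/mol, 23%; 53 steps of the kind a [2+2] cycloaddition of a ketene with an alkene to a cyclobutanone: -28.4 kcal/mol, 41%; this step's own class, 408 steps: +1.1 kcal/mol, 54%. With the geometries unchanged, a better level, ωB97M-V/def2-TZVP, gives this step a barrier of 34.0 kcal/mol and a reaction energy of +15.1 kcal/mol. At ωB97M-V/def2-TZVP the median reaction energy for this step's class would be about +14 kcal/mol in place of +1.1 kcal/mol. At ωB97M-V/def2-TZVP the median reaction energy for the 1,3-dipolar cycloaddition of a nitrile ylide to an alkene would be about -70 kcal/mol in place of -61.9 kcal/mol.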